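Let us start at the board with what is drawn: `F[C:7]F.C[C:3](C)=[CH:1]C(=O)C(F)(F)F>>C[C:3]1(C)[C:7](F)(F)[C@@H:1]1C(=O)C(F)(F)F`. C3 carries two methyl groups. C1 carries one hydrogen and a carbonyl group, and that carbonyl carbon in turn bears a trifluoromethyl group. C7 carries two fluorine atoms and nothing else. Partner A is `F[C:7]F`, which bears C7, and partner B is `C[C:3](C)=[CH:1]C(=O)C(F)(F)F`, which bears C1 and C3. The step drawn here, read from left to right, is an addition of a singlet carbene to an alkene (cyclopropanation).

What has to change? Two bonds form, C7-C3 and C7-C1, and C3-C1 drops to a single bond. C7 ends up joined to both C3 and C1, so a three-membered ring closes. The two ends of the double bond carry different groups, and that leaves us several questions. Does C7 meet C3 and C1 evenly? Which partner gives electrons? What does each partner pay to get into shape?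

We go to the saddle point. Its shape is s-cis: the oxygen of the carbonyl group on C1 is on the same side of its bond to C1 as the double bond C3-C1. How long are the two new contacts there? We find lengths of 2.06 Å for C7-C3 and 2.52 Å for C7-C1 at the transition state. For scale, the finished ring has C7-C3 at 1.47 Å at the product end of the path and C7-C1 at 1.51 Å.

Lengths alone leave us wanting a second measure. Bond orders are Wiberg bond orders in the IAO basis and charges are IAO charges, at B3LYP-D3(BJ)/def2-SVP. How far has each bond come? The saddle point carries C7-C3 with a bond order of 0.36 at the transition state and C7-C1 with a bond order of 0.26. Across the old double bond we have C3-C1 with a bond order of 1.40. On the scale of each bond's own change, C7-C3 stands at 37% of its change in bond order, and C7-C1 stands at 28% of its change in bond order. Along the path C7-C1 lags behind C7-C3. The path runs in one stage, with a synchronicity of 0.86 at the transition state. And where does the saddle point lie between the two ends? The two forming bonds have made 32% of their change in bond order on average at the transition state, and this is an early transition state.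

Now the electrons. The frontier orbitals offer us two routes: the gap from the HOMO of partner A to the LUMO of partner B at B3LYP-D3(BJ)/def2-SVP, 6.0 eV, is larger than the gap from the HOMO of partner B to the LUMO of partner A at B3LYP-D3(BJ)/def2-SVP, 5.1 eV. At the saddle point the calculation places a net charge of -0.02 e on partner A at the transition state and a net charge of 0.02 e on partner B at the transition state.

Then the cost of bending. Energies are given in electronic energy at ωB97M-V/def2-TZVP//B3LYP-D3(BJ)/def2-SVP in the gas phase, unless something else is named, and a barrier is counted from the complex of the two partners. The electronic distortion energy of partner B at B3LYP-D3(BJ)/def2-SVP in the gas phase, 5.9 kcal/mol, is larger than that of partner A, 0.4 kcal/mol. Against that stands an electronic interaction energy of -5.0 kcal/mol between the two distorted partners at the transition state at B3LYP-D3(BJ)/def2-SVP in the gas phase.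

How high is the climb? It comes out as an 11.2 kcal/mol barrier above the complex of the two partners, in electronic energy at ωB97M-V/def2-TZVP//B3LYP-D3(BJ)/def2-SVP in the gas phase. And where does the step end? The ring closes with a reaction energy between the minima at the two ends of the path, in electronic energy at ωB97M-V/def2-TZVP//B3LYP-D3(BJ)/def2-SVP in the gas phase that comes to -42.8 kcal/mol.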